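What has to be made and broken in `[BH3-:8][NH3+:5].CC(C)(C)/[CH:9]=[N:4]/C>>[BH2:8][NH2:5].CC(C)(C)[CH2:9][NH:4]C`, and how high is the barrier of this step?

Two bonds have to be made, H5-N4 and H8-C9, and two have to be broken, H5-N5 and B8-H8. As drawn, from left to right, this step is a transfer of two hydrogens from an amine borane to an imine. Take the left side one molecule at a time. The amine borane has B8 joined to N5 by a single bond, and each of these two atoms carries three hydrogens. The drawing puts a formal negative charge on B8 and a formal positive charge on N5, and the molecule as a whole is neutral. Of the three hydrogens on B8, one is named H8; of the three on N5, one is named H5. The imine holds a double bond between C9 and N4. C9 bears one hydrogen and a tert-butyl group, N4 bears a methyl group, and the drawing places these two groups on opposite sides of the double bond. Now read across the arrow. H5 leaves N5 and ends on N4, while H8 leaves B8 and ends on C9, so the two named hydrogens arrive at the two ends of the double bond. C9-N4 drops to a single bond. The drawing shows a single line between B8 and N5 on both sides of the arrow. N4 now bears the former H5, the methyl group and C9, and C9 is a methylene carbon bearing the former H8, its original hydrogen and the tert-butyl group. B8 and N5 each bear two hydrogens, and their formal charges are gone.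

Both barriers are electronic energies in the gas phase, counted from the separated molecules, on geometries from B3LYP-D3(BJ)/def2-SVP. This step's barrier reads 4.8 kcal/mol at B3LYP-D3(BJ)/def2-SVP and 9.3 kcal/mol at B3LYP-D3(BJ)/def2-TZVP, a move by +4.5 kcal/mol. Over 44 steps of the class, computed alike, that change has a median of +4.4 kcal/mol; its middle eight tenths run from +4.1 kcal/mol to +5.1 kcal/mol: this step lies inside that span. Add the class's median to a barrier at B3LYP-D3(BJ)/def2-SVP: in eight of ten or more of these steps the sum lay within 0.7 kcal/mol of the barrier at B3LYP-D3(BJ)/def2-TZVP; on a next step of the class allow for as much. For this step too the sum came within the allowance: 9.2 kcal/mol, 0.1 kcal/mol from its barrier at B3LYP-D3(BJ)/def2-TZVP.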